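The bonds to be made and broken in `CCOC(=O)[C:7]1=[C:9](C(F)(F)F)[C@H:8]2CC[C@@H:5]1[C:1]2=[O:6]>>CCOC(=O)[C:7]1=[CH:5]CC[CH:8]=[C:9]1C(F)(F)F.[C-:1]#[O+:6]` can be read from the labels: C8-C1 and C5-C1 break, and no bond forms between atoms that were apart. The remaining changes are changes of order among atoms already bonded: C8-C9 rises to a double bond, C7-C5 rises to a double bond, C9-C7 drops to a single bond, and C1-O6 rises to a triple bond. The reactant is a bicyclic ketone. A six-membered ring runs through C7, C9, C8, two methylene carbons and C5, and the carbonyl carbon C1 spans this ring as a one-atom bridge between C8 and C5. C7 bears the ethyl ester group, C9 bears the trifluoromethyl group, and C8 and C5 each bear one hydrogen. The two bridgeheads therefore have different neighbours: C8 is bonded to the trifluoromethyl-bearing C9, and C5 is bonded to the ester-bearing C7.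

The valences at each atom give the product. C8 gives up C1 and keeps its hydrogen and its methylene neighbour, so the free valence goes into the bond to C9. C5 gives up C1 in the same way, and its free valence goes into the bond to C7. C9 and C7 each end with a double bond to a former bridgehead, so the bond between them is single. C1 has lost both carbon neighbours, keeps only O6, and leaves as carbon monoxide, `[C-:1]#[O+:6]`, with a formal negative charge on C1 and a formal positive charge on O6. The six-membered ring stays intact and becomes the ring of `CCOC(=O)[C:7]1=[CH:5]CC[CH:8]=[C:9]1C(F)(F)F`, a cyclohexadiene whose double bonds C7-C5 and C8-C9 are joined through C9-C7. Both stereocentres of the reactant, C8 and C5, are gone in this diene. How high is the barrier to losing the bridge?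

Energies are electronic, at B3LYP-D3(BJ)/def2-SVP; the barrier is counted from the minimum at the reactant end of the path; each number in a solvent rests on single points at the gas-phase geometries and is set against the gas phase; 0.5 kcal/mol or less counts as about the same. The calculation gives the loss of C1 and O6 from the ring a barrier of 31.9 kcal/mol in the gas phase. The conductor-like model raises the barrier by 1.1 kcal/mol in acetonitrile and raises it by 0.7 kcal/mol in toluene. SMD raises the barrier by 2.2 kcal/mol in acetonitrile and raises it by 1.7 kcal/mol in toluene. The two continuum models part most for acetonitrile: SMD gives a barrier 1.1 kcal/mol higher than the conductor-like model. Charges are IAO charges. The labelled atoms are the bridge carbon C1 and its oxygen O6, the bridgeheads C8 and C5, and the ring carbons C9 and C7, and at them C8-C1 and C5-C1 break and C8-C9, C7-C5, C1-O6 and C9-C7 change their order. Signs aside, the labelled atoms bear 0.38 e less charge at the transition state than at the reactant end of the path. Take 100 steps computed alike whose labelled atoms bear over 0.10 e less charge, signs aside, at the transition state: acetonitrile in the conductor-like model lowers the barrier in 31 of them, leaves it about the same in 36 and raises it in 33; this step is among the 33 with the higher barrier; in SMD acetonitrile raises this step's barrier.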